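Here is the step as drawn: `COC(=O)[C@H]1[C@H](C(C)=O)[C@@H:3]2[CH:5]=[N:4][C@@:6]1(C)[N:9]=[N:2]2>>COC(=O)[C@H]1[C@H](C(C)=O)[CH:3]=[CH:5][N:4]=[C:6]1C.[N:2]#[N:9]`. On the left, C6 carries a methyl group and is bonded to the ring carbon that holds the methyl ester. C3 carries a hydrogen and is bonded to the ring carbon that holds the acetyl group. A bridge of two nitrogens, N2 and N9, spans C3 and C6, and N4 and C5 link the same two carbons on the other side. The ester and the acetyl group stand on neighbouring carbons, and neither group sits on a bond that breaks.

The step drawn here, read from left to right, is a retro-Diels-Alder loss of dinitrogen from the bicyclic adduct of an azine and an alkene.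

Two bonds break: C6-N9 and N2-C3. C6-N4 rises to a double bond, C3-C5 rises to a double bond, C5-N4 drops to a single bond, N2-N9 rises to a triple bond, and N2 and N9 leave as dinitrogen. The organic product on the right is a six-membered ring holding one nitrogen.

How high is the barrier to this loss of dinitrogen? What becomes of that number when the bare electronic energy gives way to the other kinds of energy, and what when the same structures are taken to other methods? And where does the step end?

The level is ωB97M-V/def2-TZVP//B3LYP-D3(BJ)/def2-SVP in the gas phase and the energies are given in electronic energy, unless something else is named; a barrier is counted from the reactant at its lowest located minimum. For this saddle point the calculation arrives at a 10.9 kcal/mol barrier in electronic energy above the reactant at its lowest located minimum at ωB97M-V/def2-TZVP//B3LYP-D3(BJ)/def2-SVP in the gas phase.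

That is one of several numbers for a single saddle point, so it pays to walk through them in turn. The walk starts with a 9.1 kcal/mol barrier in electronic energy with zero-point energy above the reactant at its lowest located minimum at ωB97M-V/def2-TZVP//B3LYP-D3(BJ)/def2-SVP in the gas phase. The next stop is a 9.3 kcal/mol barrier in enthalpy above the reactant at its lowest located minimum at ωB97M-V/def2-TZVP//B3LYP-D3(BJ)/def2-SVP in the gas phase. Free energy comes after that, as an 8.7 kcal/mol barrier in free energy (harmonic, 1 atm) above the reactant at its lowest located minimum at ωB97M-V/def2-TZVP//B3LYP-D3(BJ)/def2-SVP in the gas phase. Another treatment of the low modes gives an 8.8 kcal/mol barrier in free energy (low modes after Grimme, 1 atm) above the reactant at its lowest located minimum at ωB97M-V/def2-TZVP//B3LYP-D3(BJ)/def2-SVP in the gas phase. For a second view of the same walk, going from electronic energy to free energy (harmonic, 1 atm) at B3LYP-D3(BJ)/def2-SVP in the gas phase lowers the barrier, counted from the reactant at its lowest located minimum, by 2.2 kcal/mol.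

The standard state is the agreed concentration of each dissolved species to which a free energy is referred. On that footing the calculation holds an 8.7 kcal/mol barrier in free energy (harmonic, 1 M) above the reactant at its lowest located minimum at ωB97M-V/def2-TZVP//B3LYP-D3(BJ)/def2-SVP in the gas phase. The other treatment of the low modes stands at an 8.8 kcal/mol barrier in free energy (low modes after Grimme, 1 M) above the reactant at its lowest located minimum at ωB97M-V/def2-TZVP//B3LYP-D3(BJ)/def2-SVP in the gas phase.

Now keep the structures and change the method. Keeping the structures of the saddle point and of the minima on both sides as B3LYP-D3(BJ)/def2-SVP gave them, the barrier in electronic energy above the reactant at its lowest located minimum in the gas phase is 7.2 kcal/mol at B3LYP-D3(BJ)/def2-SVP, 6.4 kcal/mol at B3LYP/6-31G(d), 10.2 kcal/mol at PBE0-D3(BJ)/def2-SVP, 10.8 kcal/mol at ωB97X-D/def2-TZVP and 10.9 kcal/mol at ωB97M-V/def2-TZVP. One at a time, set against B3LYP-D3(BJ)/def2-SVP, B3LYP/6-31G(d)//B3LYP-D3(BJ)/def2-SVP moves the barrier, counted from the reactant at its lowest located minimum, by 0.7 kcal/mol, which counts as about the same, both in electronic energy in the gas phase. Next, set against B3LYP-D3(BJ)/def2-SVP, PBE0-D3(BJ)/def2-SVP//B3LYP-D3(BJ)/def2-SVP raises the barrier, counted from the reactant at its lowest located minimum, by 3.1 kcal/mol, both in electronic energy in the gas phase. Then, set against B3LYP-D3(BJ)/def2-SVP, ωB97X-D/def2-TZVP//B3LYP-D3(BJ)/def2-SVP raises the barrier, counted from the reactant at its lowest located minimum, by 3.7 kcal/mol, both in electronic energy in the gas phase.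

The path ends with a -37.0 kcal/mol reaction energy in electronic energy between the minima at the two ends of the path at B3LYP-D3(BJ)/def2-SVP in the gas phase. The step also carries a -39.2 kcal/mol reaction energy in electronic energy between the minima at the two ends of the path at ωB97M-V/def2-TZVP//B3LYP-D3(BJ)/def2-SVP in the gas phase.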